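The left side of `CC[CH2:1][C:2]1([Se@@:8](C)=[O:4])CCCC1>>CC[CH:1]=[C:2]1CCCC1.C[Se:8][OH:4]` has C2 as a member of a five-membered carbon ring. Besides its two ring bonds, C2 carries Se8 and the open chain through C1. Se8 bears a methyl group and the doubly bonded oxygen O4. C1, the neighbour of C2, is the methylene carbon of that chain: an ethyl group stands beyond it, and one of its two hydrogens is named H1.

Which bonds change between the two sides? H1-O4 forms and H1-C1 breaks. C2-Se8 breaks as well, C1-C2 rises to a double bond, and O4-Se8 drops to a single bond. Se8 leaves with its methyl group and with O4, which now carries the former H1. The five-membered ring stays on C2 in the alkene on the right.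

The step drawn here, read from left to right, is a selenoxide syn elimination.

At which level was the path located, and how high is its saddle point there? The saddle point and the minima on both sides were optimised at B3LYP-D3(BJ)/def2-SVP. Unless something else is named, barriers are counted from the reactant at its lowest located minimum and given in electronic energy, in the gas phase, at B3LYP-D3(BJ)/def2-SVP. For this step the calculation finds a barrier of 16.7 kcal/mol in electronic energy above the reactant at its lowest located minimum at B3LYP-D3(BJ)/def2-SVP in the gas phase.

Every other level here is a single point on those geometries. What barrier does each one give, and by how much does it differ from the geometry's own level?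

Take the basis set first. One level keeps the functional of the geometry's own level and changes only the basis set. It gives a barrier of 18.9 kcal/mol in electronic energy above the reactant at its lowest located minimum at B3LYP-D3(BJ)/def2-TZVP//B3LYP-D3(BJ)/def2-SVP in the gas phase.

The next level keeps that new basis set and changes the functional. Here the calculation has a barrier of 21.3 kcal/mol in electronic energy above the reactant at its lowest located minimum at PBE0-D3(BJ)/def2-TZVP//B3LYP-D3(BJ)/def2-SVP in the gas phase.

The last level goes back to the basis set of the geometry's own level, with a third functional. It yields a barrier of 22.8 kcal/mol in electronic energy above the reactant at its lowest located minimum at ωB97X-D/def2-SVP//B3LYP-D3(BJ)/def2-SVP in the gas phase.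

What energy lies between the two sides of the drawing? The geometry's own level gives a reaction energy that comes to 1.2 kcal/mol in electronic energy between the separate, relaxed molecules of the two sides at B3LYP-D3(BJ)/def2-SVP in the gas phase. Next comes a reaction energy that comes to 0.5 kcal/mol in electronic energy between the separate, relaxed molecules of the two sides at B3LYP-D3(BJ)/def2-TZVP//B3LYP-D3(BJ)/def2-SVP in the gas phase. The change of functional gives a reaction energy that comes to 4.7 kcal/mol in electronic energy between the separate, relaxed molecules of the two sides at PBE0-D3(BJ)/def2-TZVP//B3LYP-D3(BJ)/def2-SVP in the gas phase. The third functional gives a reaction energy that comes to 0.5 kcal/mol in electronic energy between the separate, relaxed molecules of the two sides at ωB97X-D/def2-SVP//B3LYP-D3(BJ)/def2-SVP in the gas phase.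

That leaves the size of each shift in the barrier, taken in the same order. For the change of basis set, going from B3LYP-D3(BJ)/def2-SVP to B3LYP-D3(BJ)/def2-TZVP//B3LYP-D3(BJ)/def2-SVP, in electronic energy in the gas phase, raises the barrier, counted from the reactant at its lowest located minimum, by 2.2 kcal/mol. For the second functional, going from B3LYP-D3(BJ)/def2-SVP to PBE0-D3(BJ)/def2-TZVP//B3LYP-D3(BJ)/def2-SVP, in electronic energy in the gas phase, raises the barrier, counted from the reactant at its lowest located minimum, by 4.6 kcal/mol. For the third functional, going from B3LYP-D3(BJ)/def2-SVP to ωB97X-D/def2-SVP//B3LYP-D3(BJ)/def2-SVP, in electronic energy in the gas phase, raises the barrier, counted from the reactant at its lowest located minimum, by 6.1 kcal/mol.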